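On the left of `c1ccc([C:3]#[N+:9][CH2-:2])cc1.C[C:6]#[CH:7]>>C[C:6]1=[CH:7][C:3](c2ccccc2)=[N:9][CH2:2]1`, a phenyl group sits on C3, and a triple bond joins C3 to N9. N9 carries the positive formal charge and is bonded to the methylene end C2, which carries the negative one. In the second molecule a triple bond joins C6 and C7, the methyl group sits on C6, and C7 bears a hydrogen. As drawn, two bonds form, C3-C7 and C2-C6. The product holds a five-membered ring, with the phenyl group still in place and the methyl group on the ring.

As drawn, from left to right, this step is a 1,3-dipolar cycloaddition of a nitrile ylide to an alkyne.

The forecaster thought such a dipole among the most reactive of its kind. The forecaster reasoned that a high-lying occupied orbital would let it react even with an unactivated alkyne. It reasoned that the phenyl group would delocalize the dipole and add a little to the barrier. The methyl group on C6 should add some further resistance. For the overall energy change, the forecaster judged the starting dipole to be poorly stabilized. The forecaster reasoned that two strong sigma bonds and a conjugated ring would more than repay the lost pi bonds. The step should therefore run strongly downhill.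

The level is ωB97M-V/def2-TZVP//B3LYP-D3(BJ)/def2-SVP in the gas phase, the energies are given in electronic energy and a barrier is counted from the separated molecules, unless something else is named. For the saddle point between these partners, the calculation gives a barrier that comes to 10.6 kcal/mol above the separated molecules, in electronic energy at ωB97M-V/def2-TZVP//B3LYP-D3(BJ)/def2-SVP in the gas phase. The blind forecast of 9.0 kcal/mol for the barrier in electronic energy above the separated molecules at ωB97M-V/def2-TZVP//B3LYP-D3(BJ)/def2-SVP in the gas phase was 1.6 kcal/mol too low, which counts as a hit.

That number depends on where the count begins. The reactant end of the path is a complex of the two partners, a minimum of its own. From it the same saddle point has a barrier that comes to 13.8 kcal/mol above the complex of the two partners, in electronic energy at ωB97M-V/def2-TZVP//B3LYP-D3(BJ)/def2-SVP in the gas phase. Counted from the complex of the two partners the barrier in electronic energy at B3LYP-D3(BJ)/def2-SVP in the gas phase is 4.1 kcal/mol higher than counted from the separated molecules. Keep basis-set superposition in mind: with a double-zeta basis, partners that sit close use each other's basis functions, so the complex and the saddle point both come out a few kcal/mol too low relative to the separated molecules.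

The structures can also stay fixed while the method of the single-point energy changes. Keeping the structures of the saddle point and of the minima on both sides as B3LYP-D3(BJ)/def2-SVP gave them, the barrier in electronic energy above the separated molecules in the gas phase is 7.7 kcal/mol at B3LYP-D3(BJ)/def2-SVP, 11.6 kcal/mol at B3LYP/6-31G(d), 6.9 kcal/mol at PBE0-D3(BJ)/def2-SVP, 10.2 kcal/mol at ωB97X-D/def2-SVP and 10.6 kcal/mol at ωB97M-V/def2-TZVP. Each alternative can then be set beside the level that supplied the geometries. In the first comparison, with B3LYP-D3(BJ)/def2-SVP as the reference, B3LYP/6-31G(d)//B3LYP-D3(BJ)/def2-SVP gives a barrier, counted from the separated molecules, that is 3.9 kcal/mol higher, in electronic energy in the gas phase. Next, with B3LYP-D3(BJ)/def2-SVP as the reference, ωB97X-D/def2-SVP//B3LYP-D3(BJ)/def2-SVP gives a barrier, counted from the separated molecules, that is 2.5 kcal/mol higher, in electronic energy in the gas phase. In the third comparison, with B3LYP-D3(BJ)/def2-SVP as the reference, PBE0-D3(BJ)/def2-SVP//B3LYP-D3(BJ)/def2-SVP moves the barrier, counted from the separated molecules, by no more than 0.8 kcal/mol, in electronic energy in the gas phase: the two values count as about the same.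

Solvent enters last, through four continuum treatments of two solvents. Going from the gas phase to a conductor-like polarizable continuum model of acetonitrile at B3LYP-D3(BJ)/def2-SVP, in electronic energy, raises the barrier, counted from the separated molecules, by 1.6 kcal/mol. With the other model of that solvent, going from the gas phase to the SMD (solvation model based on density) continuum model of acetonitrile at B3LYP-D3(BJ)/def2-SVP, in electronic energy, raises the barrier, counted from the separated molecules, by 1.6 kcal/mol. For the second solvent, going from the gas phase to a conductor-like polarizable continuum model of toluene at B3LYP-D3(BJ)/def2-SVP, in electronic energy, moves the barrier, counted from the separated molecules, by 0.9 kcal/mol: the two values count as about the same. Its other model completes the series: going from the gas phase to the SMD (solvation model based on density) continuum model of toluene at B3LYP-D3(BJ)/def2-SVP, in electronic energy, raises the barrier, counted from the separated molecules, by 1.2 kcal/mol.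

The path closes on a reaction energy of -92.5 kcal/mol between the minima at the two ends of the path, in electronic energy at ωB97M-V/def2-TZVP//B3LYP-D3(BJ)/def2-SVP in the gas phase. A second value is a reaction energy of -88.6 kcal/mol between the minima at the two ends of the path, in electronic energy at B3LYP-D3(BJ)/def2-SVP in the gas phase. The calculation also finds a reaction energy of -95.6 kcal/mol between the separate, relaxed molecules of the two sides, in electronic energy at ωB97M-V/def2-TZVP//B3LYP-D3(BJ)/def2-SVP in the gas phase. The blind forecast of -75.0 kcal/mol for the reaction energy in electronic energy between the separate, relaxed molecules of the two sides at ωB97M-V/def2-TZVP//B3LYP-D3(BJ)/def2-SVP in the gas phase was 20.6 kcal/mol too high.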